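Student: How close can somebody come to this transition state by looking only at the two drawn molecules?

The forecaster thought at once of a ring closure in which nothing has to break. To follow that thought you need the names of the two molecules: partner A is `CC(=O)[CH:7]=[N+:5]=[N-:3]`, which bears N3, N5 and C7, and partner B is `C/[CH:8]=[CH:6]/OC`, which bears C6 and C8. As drawn, N3, N5 and C7 stand in a row in partner A, and C7 also carries the acetyl group. In partner B, C6 carries the methoxy group and C8 carries a methyl group. Two new bonds appear in the product: C7-C8 forms and N3-C6 forms. With these the product holds a ring of five atoms.

Now the reasoning itself. The forecaster reasoned that a step which only makes bonds should release much energy. It reasoned further that such a step should have its transition state well before the midpoint of bond formation. On the lengths, the forecaster argued from the substituents. It thought that the methoxy group would push electron density toward C8, the carbon remote from the oxygen. It thought that the acetyl group would draw density out of the three-atom unit, so that C7 would be the most willing acceptor there, but it was probably mistaken about C7, since the usual electrophilic end of such a diazo unit is the terminal nitrogen, N3. The forecaster concluded that C7-C8 would be the more advanced contact and that N3-C6 would still be long. On the barrier, the forecaster judged that a good donor should meet a decent acceptor across a small orbital gap. It expected the barrier to come in below that of an unactivated alkene, and it expected a cost to remain for bending both partners and for giving up conjugation inside the three-atom unit.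

That is all that can be said with the drawings alone, and here the computed structure takes over. At the saddle point the reacting atoms form a ring of five atoms, with the carbonyl of the acetyl group in the s-trans arrangement relative to the N5-C7 double bond. The carbon-carbon contact comes up for inspection, and the optimised structure has C7-C8 measuring 2.19 Å at the transition state. The forecast of 2.15 Å for C7-C8 was 0.04 Å too short, which counts as a hit. For scale, the finished bond appears as C7-C8 measuring 1.55 Å at the product end of the path. The contact between nitrogen and carbon is the other one, and the same geometry shows N3-C6 measuring 2.25 Å at the transition state. For this second distance, the forecast of 2.45 Å for N3-C6 was 0.20 Å too long. Its end value is N3-C6 measuring 1.50 Å at the product end of the path.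

Lengths say where the atoms are; how much bonding there is needs another measure. A word on definitions: the charges are IAO charges and the bond orders are of Wiberg's kind, in the IAO basis, at B3LYP-D3(BJ)/def2-SVP. By that measure, the bond order of C7-C8 at the transition state, 0.37, and that of N3-C6, 0.32, are about the same. Set against the whole change of each bond, the two forming bonds have made 36% of their change in bond order on average at the transition state. Regarding the place of the saddle point along the path, the blind forecast that the transition state would be early holds: this is an early transition state.

The frontier orbitals are the next question. In the calculation, the gap from the HOMO of partner B to the LUMO of partner A at B3LYP-D3(BJ)/def2-SVP, 3.7 eV, is smaller than the gap from the HOMO of partner A to the LUMO of partner B at B3LYP-D3(BJ)/def2-SVP, 7.7 eV. The flow of charge between the two molecules can be stated as well: partner B has given up 0.06 e of charge at the transition state.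

What remains is the energy, and it needs its convention: barriers are counted from the separated molecules; unless something else is named they are given in electronic energy, in the gas phase, at ωB97M-V/def2-TZVP//B3LYP-D3(BJ)/def2-SVP. Across the whole step the calculation finds a -32.0 kcal/mol reaction energy in electronic energy between the separate, relaxed molecules of the two sides at ωB97M-V/def2-TZVP//B3LYP-D3(BJ)/def2-SVP in the gas phase. The climb to the saddle point is a barrier in electronic energy above the separated molecules at ωB97M-V/def2-TZVP//B3LYP-D3(BJ)/def2-SVP in the gas phase that comes to 21.9 kcal/mol. On that height, the blind forecast of 17.0 kcal/mol for the barrier in electronic energy above the separated molecules at ωB97M-V/def2-TZVP//B3LYP-D3(BJ)/def2-SVP in the gas phase was 4.9 kcal/mol too low.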